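Reading `C[S@:3]([CH2:2][C:8](c1cccc(C#N)c1)=[CH2:9])=[O:6]>>C[S:3][O:6][CH2:9][C:8](c1cccc(C#N)c1)=[CH2:2]`, the bond to make is C9-O6 and the bond to break is C2-S3.

As drawn, from left to right, this step is a [2,3]-sigmatropic rearrangement of an allylic sulfoxide or selenoxide (the Mislow-Evans type).

On the left stands an allylic sulfoxide. Its sulfur, S3, carries a methyl group, the oxygen O6 through a double bond, and the methylene carbon C2. C2 is joined to C8, and C8 is double-bonded to the terminal methylene carbon C9. Five atoms take part, and in this molecule they run as an open chain: O6, S3, C2, C8, C9. C8 also carries a benzene ring with a cyano group in the meta position. S3 is a stereocentre, and the drawing specifies its configuration.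

On the right stands a sulfenate ester. Its sulfur carries the methyl group and is singly bonded to O6, and O6 is bonded to the methylene carbon C9. C2 is now the terminal methylene carbon of the alkene. C8-C2 rises to a double bond. C9-C8 drops to a single bond. S3-O6 drops to a single bond. The right-hand drawing marks no configuration at S3.

One set of geometries, optimised at B3LYP-D3(BJ)/def2-SVP, serves both levels; a reaction energy is the difference between the reactant and the product, each at its lowest located minimum; all energies are electronic energies in the gas phase. For this step the calculation gives a reaction energy of -2.0 kcal/mol at M06-2X/def2-TZVP and of 0.1 kcal/mol at ωB97M-V/def2-TZVP; the shift is +2.1 kcal/mol; the reaction energy's sign turns between the two levels. For this class (139 counted steps), the median shift is +1.4 kcal/mol and eight of ten fall between 0.0 kcal/mol and +2.2 kcal/mol; among those counted, this step lies inside that span. For a further step in this class, add 1.4 kcal/mol to its reaction energy at M06-2X/def2-TZVP to estimate the one at ωB97M-V/def2-TZVP, usually to within 1.4 kcal/mol, as far as that span reaches from the median; what the margin covers is the shift's spread among the counted steps, not the error of either level. For this step the rule yields -2.0 kcal/mol plus 1.4 kcal/mol, that is -0.6 kcal/mol, where ωB97M-V/def2-TZVP gives 0.1 kcal/mol, a gap of 0.7 kcal/mol, inside the margin.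

How often such an estimate holds was counted on some computed cases of the class; for further cases it may hold less often.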